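Question: how high is the barrier to ring closure of `C/[N:5]=[N:6]/[C:8](N)=[C:9]=O` to `CN1N=C(N)C1=O`, and how does that number move when the level of theory is changed while the geometries are kept?

The bonds change within the four atoms N5, N6, C8 and C9, and at the saddle point these reacting atoms form a ring of four atoms. With labels the step is `C/[N:5]=[N:6]/[C:8](N)=[C:9]=O>>C[N:5]1[C:9](=O)[C:8](N)=[N:6]1`. In the reactant N5 carries a methyl group and is doubly bonded to N6. N6 is singly bonded to C8, which bears the amino group and is doubly bonded to C9, the carbon that also holds the oxygen. N5 and C9 are the two ends of this chain, and they are unbonded in the reactant. In the product they are joined, so N5-C9 forms and a ring closes. Within the chain, C8-C9 drops to a single bond, C8-N6 rises to a double bond, and N6-N5 drops to a single bond. The carbon-oxygen double bond is drawn the same on both sides, as are the methyl and amino groups.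

The saddle point and the minima on both sides of it were optimised at B3LYP-D3(BJ)/def2-SVP in the gas phase. Every other level enters as a single point on those structures. Three things are open. How high is the barrier at the geometry's own level? What does each of the other levels make of it? How many kilocalories per mole separate each of them from the starting value?

The convention comes before any energy: barriers are counted from the minimum at the reactant end of the path; unless something else is named they are given in electronic energy, in the gas phase, at B3LYP-D3(BJ)/def2-SVP. For the climb from the open chain to the saddle point, the barrier in electronic energy above the minimum at the reactant end of the path in the gas phase, always with the saddle point and the minima on both sides as optimised at B3LYP-D3(BJ)/def2-SVP, comes to 9.5 kcal/mol at B3LYP-D3(BJ)/def2-SVP, 9.7 kcal/mol at B3LYP/def2-SVP, 13.9 kcal/mol at M06-2X/def2-TZVP and 12.4 kcal/mol at ωB97M-V/def2-TZVP.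

The reaction energies belong in a paragraph of their own. At the geometry's own level the closure comes with a -15.4 kcal/mol reaction energy in electronic energy between the minima at the two ends of the path at B3LYP-D3(BJ)/def2-SVP in the gas phase. The same method taken alone yields a -14.9 kcal/mol reaction energy in electronic energy between the minima at the two ends of the path at B3LYP/def2-SVP//B3LYP-D3(BJ)/def2-SVP in the gas phase. Next stands a -14.7 kcal/mol reaction energy in electronic energy between the minima at the two ends of the path at M06-2X/def2-TZVP//B3LYP-D3(BJ)/def2-SVP in the gas phase. The remaining level gives a -16.6 kcal/mol reaction energy in electronic energy between the minima at the two ends of the path at ωB97M-V/def2-TZVP//B3LYP-D3(BJ)/def2-SVP in the gas phase.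

Now the shifts of the barrier against the geometry's own level, in the same order of levels. To begin, going from B3LYP-D3(BJ)/def2-SVP to B3LYP/def2-SVP//B3LYP-D3(BJ)/def2-SVP, in electronic energy in the gas phase, moves the barrier, counted from the minimum at the reactant end of the path, by 0.2 kcal/mol, which counts as about the same. Then going from B3LYP-D3(BJ)/def2-SVP to M06-2X/def2-TZVP//B3LYP-D3(BJ)/def2-SVP, in electronic energy in the gas phase, raises the barrier, counted from the minimum at the reactant end of the path, by 4.4 kcal/mol. Finally, going from B3LYP-D3(BJ)/def2-SVP to ωB97M-V/def2-TZVP//B3LYP-D3(BJ)/def2-SVP, in electronic energy in the gas phase, raises the barrier, counted from the minimum at the reactant end of the path, by 2.9 kcal/mol.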